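The bonds to be made and broken are read off `CS[C:3](=[S:8])[O:7][C@:1]1(C(F)F)CCCC[CH2:4]1>>CS[C:3]([SH:8])=[O:7].FC(F)[C:1]1=[CH:4]CCCC1`. H4-S8 forms as a new bond. H4-C4 breaks, and C1-O7 breaks. As drawn, from left to right, this step is a Chugaev elimination. The reactant `CS[C:3](=[S:8])[O:7][C:1]1(C(F)F)CCCC[CH2:4]1` is a dithiocarbonate ester built on a cyclohexane ring. Ring atom C1 carries O7 and a difluoromethyl group, and it has no hydrogen of its own. O7 links C1 to C3, and C3 bears a methylthio group and the doubly bonded S8. C4 is the ring methylene next to C1, and H4 is one of its two hydrogens. At the transition state the reacting atoms H4, S8, C3, O7, C1 and C4 form a ring of six atoms. In the product `CS[C:3](=[O:7])[SH:8]`, O7-C3 rises to a double bond and C3-S8 drops to a single bond; S8 is now a thiol sulfur holding the former H4, and it shares C3 with the methylthio group. In the other product `FC(F)[C:1]1=[CH:4]CCCC1`, a cyclohexene, C4-C1 rises to a double bond, and C1 is the alkene carbon that bears the difluoromethyl group. A reaction energy is the difference between the separate, relaxed molecules of the two sides; the energies are electronic, in the gas phase; one set of geometries, optimised at B3LYP-D3(BJ)/def2-SVP, serves both levels. The reaction energy of this step is 6.7 kcal/mol at B3LYP-D3(BJ)/def2-SVP, 2.4 kcal/mol at ωB97M-V/def2-TZVP, a shift of -4.3 kcal/mol. Within the class, over 148 counted steps, the median shift is -2.2 kcal/mol, with eight of ten between -3.2 kcal/mol and -0.7 kcal/mol; among those counted, this step lies under that span. As to a further step of the class, the class's rule gives that step's reaction energy at ωB97M-V/def2-TZVP as the one at B3LYP-D3(BJ)/def2-SVP less 2.2 kcal/mol, allowing 1.5 kcal/mol, as far as that span reaches from the median; the margin tells how well the one level can stand in for the other in this class, not how accurate either is. Applied to this step, the rule turns 6.7 kcal/mol into 4.5 kcal/mol (less 2.2 kcal/mol), against 2.4 kcal/mol at ωB97M-V/def2-TZVP, a gap of 2.1 kcal/mol, outside the margin.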